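Which bonds have to be made and broken in `C[C:1](C)=[O+:5][O-:7].Fc1c(F)c(F)c(C[OH:8])c(F)c1F>>C[C:1](C)([O:5][OH:7])[O:8]Cc1c(F)c(F)c(F)c(F)c1F`, and what stands at the reacting atoms on each side?

As drawn, from left to right, this step is an addition of the O-H bond of a single water or alcohol molecule across a carbonyl oxide, computed in the gas phase.

C1-O8 and O7-H8 have to be made, and O8-H8 has to be broken. On the left stand two molecules. The carbonyl oxide `C[C:1](C)=[O+:5][O-:7]` is built on a chain of three atoms, C1, O5 and O7. C1 carries two methyl groups and is double-bonded to O5, with no hydrogen on it. O5 bears a formal positive charge, and O7, the end of the chain, bears a formal negative charge. The alcohol `[OH:8]Cc1c(F)c(F)c(F)c(F)c1F` is a neutral molecule: a benzene ring has fluorine atoms on five of its six carbons, and the sixth carbon carries a methylene group. That methylene carbon holds the hydroxyl oxygen O8, and H8 sits on O8.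

On the right stands one molecule, `C[C:1](C)([O:5][OH:7])[O:8]Cc1c(F)c(F)c(F)c(F)c1F`, with no formal charge on any atom. C1 is bonded to four atoms here: the two methyl carbons, O5 and O8. O8 joins C1 to the methylene carbon of the fluorinated benzyl group. C1-O5 drops to a single bond. H8 passes from O8 to O7, and the chain from C1 through O5 and O7 ends in a hydroperoxide group.

A reaction energy is the difference between the separate, relaxed molecules of the two sides; only the level of the energy changes: the geometries are those of B3LYP-D3(BJ)/def2-SVP; electronic energies in the gas phase are used throughout.

For this step the calculation gives a reaction energy of -44.5 kcal/mol at M06-2X/def2-TZVP and of -43.3 kcal/mol at ωB97M-V/def2-TZVP; that is a shift of +1.2 kcal/mol.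

Within the class, over 95 counted steps, the median shift is +1.6 kcal/mol and eight of ten fall between +0.5 kcal/mol and +2.2 kcal/mol; this step is among those counted and lies inside that span.

With a further step of this class in hand, the estimate of the reaction energy at ωB97M-V/def2-TZVP is the value at M06-2X/def2-TZVP plus 1.6 kcal/mol, give or take 1.1 kcal/mol, as far as that span reaches from the median; what the margin covers is the shift's spread among the counted steps, not the error of either level.

Applied to this step, the rule turns -44.5 kcal/mol into -42.9 kcal/mol (plus 1.6 kcal/mol); at ωB97M-V/def2-TZVP the calculation gives -43.3 kcal/mol; the difference, 0.4 kcal/mol, is inside the margin.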